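Start with the drawing, `C=CC[C@@H]1C[C@@H:9]2[C:6](C(=O)OC)=[CH:1][C@H:7]1[C:8](=O)[O:5]2>>C=CC[C@@H]1C[CH:9]=[C:6](C(=O)OC)[CH:1]=[CH:7]1.O=[C:8]=[O:5]`, and ask what it can settle. C8 is a carbonyl carbon joined to O5 and to C7, and O5 is joined to C9. C7 is also joined to C1 and to the ring carbon that bears the allyl group. C9 is also joined to a ring methylene and to C6. C6 carries the methyl ester group and is double-bonded to C1. Two bonds break, C7-C8 and C9-O5. C7-C1 rises to a double bond, C6-C9 rises to a double bond, O5-C8 rises to a double bond, and C1-C6 drops to a single bond.

The step drawn here, read from left to right, is a retro-Diels-Alder loss of carbon dioxide from the bicyclic adduct of a 2-pyrone and an alkene.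

The drawing leaves the energies open, and the word barrier alone names none of them. How high is the saddle point? Which kind of energy is being quoted? Does the figure move once vibrations, soft modes and the standard state are counted? Where does the path end?

Any number needs its convention: unless something else is named, an energy here is an electronic energy at ωB97M-V/def2-TZVP on geometries from B3LYP-D3(BJ)/def2-SVP in the gas phase, and a barrier is counted from the reactant at its lowest located minimum. The saddle point of this step has a barrier in electronic energy above the reactant at its lowest located minimum at ωB97M-V/def2-TZVP//B3LYP-D3(BJ)/def2-SVP in the gas phase that comes to 38.4 kcal/mol.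

A sceptic asks next about the vibrations. With zero-point energy counted, the calculation arrives at a barrier in electronic energy with zero-point energy above the reactant at its lowest located minimum at ωB97M-V/def2-TZVP//B3LYP-D3(BJ)/def2-SVP in the gas phase that comes to 35.7 kcal/mol. What about enthalpy? The step shows a barrier in enthalpy above the reactant at its lowest located minimum at ωB97M-V/def2-TZVP//B3LYP-D3(BJ)/def2-SVP in the gas phase that comes to 36.1 kcal/mol. And free energy? Here the step has a barrier in free energy (harmonic, 1 atm) above the reactant at its lowest located minimum at ωB97M-V/def2-TZVP//B3LYP-D3(BJ)/def2-SVP in the gas phase that comes to 35.4 kcal/mol.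

How much hangs on the treatment of the softest vibrations? The treatment of low modes after Grimme places each vibration's entropy between that of a harmonic oscillator and that of a free rotor, the softer the vibration the closer to the rotor, while zero-point energy and enthalpy stay harmonic. Applied to this step, it yields a barrier in free energy (low modes after Grimme, 1 atm) above the reactant at its lowest located minimum at ωB97M-V/def2-TZVP//B3LYP-D3(BJ)/def2-SVP in the gas phase that comes to 35.4 kcal/mol.

One convention remains, the standard state. On the molar standard state, the harmonic treatment yields a barrier in free energy (harmonic, 1 M) above the reactant at its lowest located minimum at ωB97M-V/def2-TZVP//B3LYP-D3(BJ)/def2-SVP in the gas phase that comes to 35.4 kcal/mol. The low-mode treatment on that standard state yields a barrier in free energy (low modes after Grimme, 1 M) above the reactant at its lowest located minimum at ωB97M-V/def2-TZVP//B3LYP-D3(BJ)/def2-SVP in the gas phase that comes to 35.4 kcal/mol.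

Where does the path end?

The step has a reaction energy in electronic energy between the minima at the two ends of the path at ωB97M-V/def2-TZVP//B3LYP-D3(BJ)/def2-SVP in the gas phase that comes to -5.9 kcal/mol. The step shows a reaction energy in electronic energy between the minima at the two ends of the path at B3LYP-D3(BJ)/def2-SVP in the gas phase that comes to -8.5 kcal/mol.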